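The question is which atoms of the two molecules in `c1ccc([C:2]#[N+:7][CH2-:4])cc1.Fc1cccc([C:8]#[CH:1])c1>>Fc1cccc([C:8]2=[CH:1][C:2](c3ccccc3)=[N:7][CH2:4]2)c1` become bonded, and what stands at each of them on the product side.

A phenyl ring sits on C2 of the first molecule, and a phenyl ring carrying fluorine meta to C8 sits on C8 of the second. As drawn, from left to right, this step is a 1,3-dipolar cycloaddition of a nitrile ylide to an alkyne.

The ylide `[CH2-:4][N+:7]#[C:2]c1ccccc1` is a chain of three heavy atoms, C2, N7 and C4, attached to its phenyl ring through C2. C2 has no hydrogen, N7 carries the formal positive charge and shares a triple bond with C2, and C4 is a methylene end with the formal negative charge. The alkyne `[CH:1]#[C:8]c1cccc(F)c1` is terminal: C1 bears one hydrogen, C8 bears the fluorinated ring, and C1-C8 is a triple bond.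

The product `Fc1cccc([C:8]2=[CH:1][C:2](c3ccccc3)=[N:7][CH2:4]2)c1` is one neutral molecule with a five-membered ring made of C1, C2, N7, C4 and C8. Two bonds are new there. C2-C1 forms between the phenyl-bearing carbon of the ylide and the hydrogen-bearing carbon of the alkyne. C4-C8 forms between the methylene end and the aryl-bearing carbon of the alkyne. No link between atoms is gone. C1-C8 stands as a double bond in the ring, the carbon-nitrogen triple bond of the ylide is drawn as a double bond on the product side, and both formal charges are gone. C1 is the ring carbon between the two aryl-bearing carbons, and C4 is the ring carbon between N7 and C8.

All energies are electronic energies in the gas phase; the geometries come from B3LYP-D3(BJ)/def2-SVP and stay the same at both levels; reaction energies are differences between the separate, relaxed molecules of the two sides. For this step the calculation gives a reaction energy of -87.4 kcal/mol at B3LYP/def2-SVP and of -94.7 kcal/mol at B3LYP-D3(BJ)/def2-SVP, a shift of -7.3 kcal/mol. Over 296 counted steps of this class, the shift has a median of -7.3 kcal/mol, eight of ten from -9.4 kcal/mol to -5.8 kcal/mol; this step, one of those counted, lies inside that span. Given a further step of the class, the reaction energy at B3LYP-D3(BJ)/def2-SVP is estimated as the one at B3LYP/def2-SVP less 7.3 kcal/mol, usually to within 2.1 kcal/mol, that span's farthest reach from its median; the margin tells how well the one level can stand in for the other in this class, not how accurate either is. On this step -87.4 kcal/mol less 7.3 kcal/mol gives -94.7 kcal/mol, which is the value computed at B3LYP-D3(BJ)/def2-SVP to the tenth.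

How often such an estimate holds was counted on some computed cases of the class; for further cases it may hold less often.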